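Question: which bonds change in `FC(F)(F)[C:9]#[N+:7][S-:4].CO[C@H](C)[CH:5]=[O:2]>>CO[C@H](C)[C@@H:5]1[C:9](C(F)(F)F)=[N:7][S:4][O:2]1`, and what barrier does this step have?

On the first molecule, `FC(F)(F)[C:9]#[N+:7][S-:4]`, a trifluoromethyl group stands on C9, and C9 is triply bonded to N7. N7 bears a formal positive charge and is bonded to S4, a terminal sulfur with a formal negative charge. The second molecule, `CO[C@H](C)[CH:5]=[O:2]`, is an aldehyde: C5 is double-bonded to O2, carries one hydrogen, and is joined to a stereocentre that bears a methoxy group and a methyl group. As drawn, from left to right, this step is a 1,3-dipolar cycloaddition of a nitrile sulfide to a carbonyl group. This way round is one of two ways in which these two partners could add; calculation alone does not settle which way such partners take in an experiment.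

Two bonds form in the step. C9-C5 is a new bond between the carbon that bears the trifluoromethyl group and the carbonyl carbon, and S4-O2 is a new bond between the terminal sulfur and the carbonyl oxygen. C9-N7 drops to a double bond, and C5-O2 drops to a single bond. The product, `CO[C@H](C)[C@@H:5]1[C:9](C(F)(F)F)=[N:7][S:4][O:2]1`, holds a new five-membered ring of C5, C9, N7, S4 and O2, in which C9 bears the trifluoromethyl group, C5 bears one hydrogen and is a new stereocentre, and N7 and S4 are formally neutral.

In this class two molecules meet at the saddle point; level, geometries and harmonic frequencies: B3LYP-D3(BJ)/def2-SVP; ideal gases, 298.15 K, 1 atm each; barriers count from the separated molecules. To reach a free energy of activation the electronic barrier is corrected for zero-point energy, for thermal enthalpy and, through minus the temperature times its change, for entropy. This step's barrier: 5.7 kcal/mol in electronic energy, 21.0 kcal/mol in free energy; the correction is +15.3 kcal/mol. The entropy term alone comes to +14.7 kcal/mol: at the saddle point two molecules move as one unit, and free motion has turned into vibration. The class is counted over 52 steps: their median correction is +13.8 kcal/mol, and four in five of them fall between +12.3 kcal/mol and +15.1 kcal/mol; the step told here lies over that range. Expect a further step's barrier in free energy to be its electronic barrier plus 13.8 kcal/mol, with a margin of 1.5 kcal/mol, as in at least four of five counted steps of the class. Applied here the rule yields 19.5 kcal/mol, the calculation 21.0 kcal/mol; that leaves 1.5 kcal/mol, which is inside the margin; the margin is the greater distance from the median to an end of the range, so a step past the end nearer the median may still fall inside it.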